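`C[C:7](=[O:6])[CH:1]=[C:5]=[O:2].FC(F)(F)[C:9]#[C:4]C(F)(F)F`

A methyl group sits on C7 of the alpha-oxoketene `C[C:7](=[O:6])[CH:1]=[C:5]=[O:2]`, where C7 carries the carbonyl oxygen O6 and joins C1, which bears one hydrogen and is double-bonded to the ketene carbon C5, itself double-bonded to O2. In the alkyne `FC(F)(F)[C:9]#[C:4]C(F)(F)F`, a trifluoromethyl group sits on each of the triply bonded carbons C9 and C4. The product is `C[c:7]1[o:6][c:9](C(F)(F)F)[c:4](C(F)(F)F)[c:5](=[O:2])[cH:1]1`. As drawn, from left to right, this step is a [4+2] cycloaddition of an alpha-oxoketene with an alkyne to a 4H-pyran-4-one.

Two bonds are new on the product side: O6-C9 forms between the carbonyl oxygen of the alpha-oxoketene and one alkyne carbon, and C5-C4 forms between the ketene carbon and the other alkyne carbon. In the alpha-oxoketene, O6 is bound to C7 alone, and C5 to C1 and O2 alone. No bond is gone outright as drawn. Among the bonds present on both sides, O6-C7 drops to a single bond, C1-C5 drops to a single bond, C7-C1 rises to a double bond and the C9-C4 triple bond drops to a double bond. The product has a six-membered ring holding one oxygen atom. Its members, in sequence, are O6, C9, C4, C5, C1 and C7. In the product O6 is bound to C7 and C9, and O2 stands on C5 as the oxygen of a ring carbonyl.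

By reaction energy is meant the difference between the separate, relaxed molecules of the two sides; the energies are electronic, in the gas phase; one set of geometries, optimised at B3LYP-D3(BJ)/def2-SVP, serves both levels. From B3LYP-D3(BJ)/def2-SVP to ωB97M-V/def2-TZVP this step's reaction energy goes from -63.8 kcal/mol to -57.5 kcal/mol; that is a shift of +6.3 kcal/mol. Within the class, over 277 counted steps, the median shift is +6.0 kcal/mol and eight of ten fall between +4.5 kcal/mol and +7.2 kcal/mol; this step, one of those counted, lies inside that span. As to a further step of the class, its reaction energy at B3LYP-D3(BJ)/def2-SVP plus 6.0 kcal/mol stands for the one at ωB97M-V/def2-TZVP; the margin is 1.5 kcal/mol (how far the span above reaches from its median); it is the shift's spread that the margin measures: how near either level comes to the true value is another matter. On this step: -63.8 kcal/mol plus 6.0 kcal/mol gives -57.8 kcal/mol, against -57.5 kcal/mol at ωB97M-V/def2-TZVP; the difference, 0.3 kcal/mol, is inside the margin.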